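I start from the drawing: `COCC(=O)[N:4]1[CH:2]=[CH:3][CH2:9]1>>COCC(=O)/[N:4]=[CH:2]/[CH:3]=[CH2:9]`. N4 carries the acyl group, and the carbonyl carbon of that group bears a chain ending in a methoxy group. N4 sits in a four-membered ring with C2, C3 and C9. C2 and C3 each carry one hydrogen and share the ring's double bond. C9 is a methylene end, joined to N4 and C3. On the right the ring is gone, and the acyl group still stands on N4. So N4-C9 breaks. N4-C2 rises to a double bond. C3-C9 rises to a double bond. C2-C3 drops to a single bond. As drawn, from left to right, this step is a ring opening of N-acyl-2-azetines to N-acyl-1-azadienes.

Now I fix the geometry. The saddle point and the minima on both sides were optimised at B3LYP-D3(BJ)/def2-SVP. Every other level is a single point on those geometries. Three questions stay open. How high is the barrier at each level? What does the reaction energy come to? How far apart do the numbers lie?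

The setting, unless another is named: electronic energy, B3LYP-D3(BJ)/def2-SVP, the gas phase, with a barrier measured from the reactant at its lowest located minimum. I begin with the geometry's own level, which gives a 35.8 kcal/mol barrier in electronic energy above the reactant at its lowest located minimum at B3LYP-D3(BJ)/def2-SVP in the gas phase. The first single point brings a 38.8 kcal/mol barrier in electronic energy above the reactant at its lowest located minimum at M06-2X/6-311+G(d,p)//B3LYP-D3(BJ)/def2-SVP in the gas phase. The second single point yields a 37.5 kcal/mol barrier in electronic energy above the reactant at its lowest located minimum at PBE0-D3(BJ)/def2-TZVP//B3LYP-D3(BJ)/def2-SVP in the gas phase.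

Now I turn to the product end of the path. The geometry's own level has a reaction energy that comes to -9.2 kcal/mol in electronic energy between the reactant and the product, each at its lowest located minimum at B3LYP-D3(BJ)/def2-SVP in the gas phase. The first single point brings a reaction energy that comes to -7.9 kcal/mol in electronic energy between the reactant and the product, each at its lowest located minimum at M06-2X/6-311+G(d,p)//B3LYP-D3(BJ)/def2-SVP in the gas phase. The second yields a reaction energy that comes to -6.8 kcal/mol in electronic energy between the reactant and the product, each at its lowest located minimum at PBE0-D3(BJ)/def2-TZVP//B3LYP-D3(BJ)/def2-SVP in the gas phase.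

Back to the barrier. I set each single point against the geometry's own level, in the same order. From B3LYP-D3(BJ)/def2-SVP to M06-2X/6-311+G(d,p)//B3LYP-D3(BJ)/def2-SVP the barrier, counted from the reactant at its lowest located minimum, rises by 3.0 kcal/mol; both barriers are in electronic energy in the gas phase. I repeat this for the second single point: from B3LYP-D3(BJ)/def2-SVP to PBE0-D3(BJ)/def2-TZVP//B3LYP-D3(BJ)/def2-SVP the barrier, counted from the reactant at its lowest located minimum, rises by 1.7 kcal/mol; both barriers are in electronic energy in the gas phase.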